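How far along its path does the saddle point of this step lie, and where does that place it among steps of its own class?

Let us begin at the reactant end of the path, before any bond has started to change, and write the reaction down as drawn: `c1ccc([C:2]#[N+:4][CH2-:1])cc1.Fc1c(F)c(F)c([C:6]#[CH:3])c(F)c1F>>Fc1c(F)c(F)c([C:6]2=[CH:3][C:2](c3ccccc3)=[N:4][CH2:1]2)c(F)c1F`.

The step drawn here, read from left to right, is a 1,3-dipolar cycloaddition of a nitrile ylide to an alkyne.

Now take the two molecules one at a time. The nitrile ylide `[CH2-:1][N+:4]#[C:2]c1ccccc1` has three atoms in its reacting stretch: C2, N4 and C1. C2 bears a plain phenyl ring with no substituents on it. The ylide is drawn with a carbon-nitrogen triple bond. N4 carries a formal positive charge and holds no substituent of its own. C1 is a methylene end with two hydrogens and a formal negative charge, and it is joined to N4.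

The alkyne `[CH:3]#[C:6]c1c(F)c(F)c(F)c(F)c1F` has its triple bond between C3 and C6. C3 is the terminal carbon and bears one hydrogen. C6 bears a phenyl ring in which all five free positions carry fluorine, so the two ring carbons next to the point of attachment each hold a fluorine atom.

Now for the changes between the two ends. Two bonds form. C2-C3 is a new bond, joining the phenyl-bearing end of the ylide to the hydrogen-bearing end of the alkyne. C1-C6 is the other new bond, joining the methylene end to the alkyne carbon that holds the fluorinated ring. C3-C6 drops to a double bond, and so does C2-N4. No bond breaks as drawn.

The product `Fc1c(F)c(F)c([C:6]2=[CH:3][C:2](c3ccccc3)=[N:4][CH2:1]2)c(F)c1F` holds a five-membered ring of four carbons and one nitrogen. Walking round it from the methylene carbon, we meet C1, N4, C2, C3 and C6, and C6 is joined back to C1. The groups stay on the atoms that brought them: the phenyl ring on C2, the fluorinated ring on C6, one hydrogen on C3 and two hydrogens on C1. The ring holds a carbon-carbon double bond and a carbon-nitrogen double bond, and C1 is the one ring carbon outside both.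

Counted from the complex of the two partners, the energies are electronic, at B3LYP-D3(BJ)/def2-SVP in the gas phase; how far a bond has come is measured by the share made of its change in Wiberg bond order from end to end of the path.

12.1 kcal/mol is the barrier, -86.0 kcal/mol the reaction energy.

At the saddle point C2-C3 measures 2.31 Å (bond order 0.24) and C1-C6 measures 2.75 Å (bond order 0.13).

There the two forming bonds have come 18% of their way on the mean; in its class, 94 steps computed alike, the median is 18% and eight of ten lie between 15% and 20%: this step lies inside that span.

Halved at the median of their reaction energies, -88.7 kcal/mol, these steps show a median of 17% at the saddle points of the more downhill half and of 19% in the other half: in this class the bonds have come less far at the saddle points of the more downhill steps; this step is of the less downhill half.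

Three classes, computed alike and ordered by their median reaction energies, each with that median and, behind it, the median of how far the bonds have come at its saddle points: this step's own class, 94 steps: -88.7 kcal/mol, 18%; 57 steps of the kind a transfer of two hydrogens from an amine borane to an imine: -19.8 kcal/mol, 38%; 495 steps of the kind a cheletropic loss of sulfur dioxide from a 3-sulfolene to a diene: +1.0 kcal/mol, 54%.

A next step of this step's class has 3 points to allow for around the class's median: eight of ten or more of its steps keep within that; less far the more downhill that next step is. At the more reliable ωB97M-V/def2-TZVP the median reaction energy for the cheletropic loss of sulfur dioxide from a 3-sulfolene to a diene would be about +14 kcal/mol in place of +1.0 kcal/mol.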